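Look at what sits on the reacting atoms in `Fc1cccc([N:1]=[N+:5]=[N-:3])c1.NC(=O)[CH:7]=[CH2:6]>>NC(=O)[C@@H:7]1[N:3]=[N:5][N:1](c2cccc(F)c2)[CH2:6]1`: a fluorinated aryl ring is attached to N1 of the azide, and an amide group is attached to C7 of the alkene through its carbonyl carbon. As drawn, from left to right, this step is a 1,3-dipolar cycloaddition of an azide to an alkene.

The left side holds two molecules. The first is an aryl azide, a benzene ring that carries the chain N1, N5, N3 and, meta to that chain, a fluorine. N1 is the nitrogen on the ring, N5 is the middle nitrogen with the formal plus charge, and N3 is the end nitrogen with the formal minus charge. The second molecule is an unsaturated amide. C6 is the methylene end of its double bond, and C7 carries one hydrogen and the carbonyl carbon, whose nitrogen has two hydrogens.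

The right side holds one molecule, built on a five-membered ring of C7, N3, N5, N1 and C6. Two bonds are new: N1-C6 forms between the aryl-bearing nitrogen and the methylene carbon, and N3-C7 forms between the end nitrogen and the amide-bearing carbon. No bond breaks outright, but N1-N5 drops to a single bond and C6-C7 drops to a single bond. The double bond left in the ring links the two nitrogens N5 and N3, and the drawing of the product has no formal charges. C7 now has four different neighbours: hydrogen, the carbonyl carbon, N3 and C6. It is a stereocentre, drawn as one mirror form.

The geometries come from B3LYP-D3(BJ)/def2-SVP and stay the same at both levels; by reaction energy is meant the difference between the separate, relaxed molecules of the two sides; the comparison is of electronic energies in the gas phase. For this step the calculation gives a reaction energy of -25.4 kcal/mol at B3LYP/def2-SVP and of -31.7 kcal/mol at B3LYP-D3(BJ)/def2-SVP; that is a shift of -6.3 kcal/mol. Among the 636 steps counted for this class, the shift has its median at -7.5 kcal/mol; -9.2 kcal/mol to -6.0 kcal/mol holds eight of ten; among those counted, this step lies inside that span. For a further step of this class, the class's rule gives that step's reaction energy at B3LYP-D3(BJ)/def2-SVP as the one at B3LYP/def2-SVP less 7.5 kcal/mol, with a margin of 1.7 kcal/mol (how far that span reaches from its median); the margin is on the shift between the two levels alone, not on how accurate either level is. On this step: -25.4 kcal/mol less 7.5 kcal/mol gives -32.9 kcal/mol, where B3LYP-D3(BJ)/def2-SVP gives -31.7 kcal/mol; the two values lie 1.2 kcal/mol apart, inside the margin.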